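Let us begin with what the forecaster could see, and what it could not. It saw the structures, the bonds that change, the level, the medium and the question; it saw no number of the calculation. You get the same drawing: `[cH:5]1[cH:6][c:4](OC)c(OC2CCCC2)cc1-c1nc(-c2ccncc2)on1.[C:3](F)(F)F>>O([C:4]1=C(OC2CCCC2)C=C([CH:5][C@H:6]1[C:3](F)(F)F)c1nc(-c2ccncc2)on1)C`. The step is an addition of a small carbon radical to a carbon of a six-membered aromatic ring.

What can you read off the drawing? C3 is the carbon of the trifluoromethyl radical. C6 is a ring carbon bearing hydrogen. Its ring neighbours are C5, which also bears hydrogen, and C4, which bears the methoxy group. C6-C3 forms, and no bond is drawn as breaking. In the product C6 carries the trifluoromethyl group and its hydrogen.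

So what did the forecaster make of this? The forecaster reasoned that the trifluoromethyl radical was highly reactive and markedly electrophilic. It expected that radical to favour a ring carrying two alkoxy donors. It argued that C6 was activated by donation from the methoxy oxygen on C4. The unpaired spin should spread over C5, C4 and the para carbon, and the methoxy group should add some stabilisation. The oxadiazole substituent should offer only a mild inductive withdrawal. Polar charge transfer from the ring to the radical should lower the barrier further. Weak attraction between the partners in the gas phase should pull the saddle point down as well. The forecaster expected a strongly exothermic step because the new bond to the trifluoromethyl group should be strong. It concluded that the transition state should be early, and that the forming C6-C3 bond should remain long.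

Now to the calculation. For the rest of this case, barriers count from the separate molecules, as gas-phase electronic energy. The neural network potential OrbMol v2 produced both energies and geometries.

For the step as a whole you get a -19.6 kcal/mol reaction energy, between the isolated, relaxed molecules of both sides. And the climb to the saddle point? There you have a 3.0 kcal/mol barrier. The blind guess of 3.0 kcal/mol for the barrier is exactly the calculated value. The path began from a single starting conformer.

What about the geometry? In the reactant the ring bonds show a C6-C5 separation of 1.39 Å in the path's first minimum and a C4-C6 distance of 1.39 Å at the path's start. In the product you read a C6-C5 distance of 1.50 Å at the end of the path, a C4-C6 distance of 1.50 Å in the path's last minimum and a C6-C3 distance of 1.54 Å at the path's end. The transition state shows a C6-C5 distance of 1.42 Å at the saddle point and a C4-C6 distance of 1.41 Å at the transition state. The bond being made there appears with a C6-C3 separation of 2.16 Å in the transition structure. The forecast of 2.33 Å for C6-C3 is 0.17 Å longer than the calculated value. The potential was trained to match ωB97M-V in def2-TZVPD. To match DFT on similar steps, the energy of the separated reactants was raised by four tenths of a kcal/mol.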